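What sits on the reacting atoms? The drawing comes first: `O=[S@@:8]1[O:2][CH2:1][CH:9]=[CH:4][C@H:7]1c1ccoc1>>O=[S:8]=[O:2].c1cc(/[CH:7]=[CH:4]/[CH:9]=[CH2:1])co1`. C7 bears the furyl group and is bonded to S8. S8 bears an oxygen outside the ring as well as O2, and O2 leads to the methylene carbon C1. C9 and C4 share the double bond of the six-membered ring. Which bonds must change? C7-S8 breaks and C1-O2 breaks. C7-C4 rises to a double bond, and C9-C1 rises to a double bond. C4-C9 drops to a single bond, while O2-S8 rises to a double bond.

The step drawn here, read from left to right, is a retro-hetero-Diels-Alder loss of sulfur dioxide from a sultine to a diene.

What could be expected from these structures alone? The forecaster reasoned that the ring should be fragile because the two bonds that break should be weak and the sulfur dioxide released should be a very stable small molecule. It expected the furyl group to ease the saddle point by extending conjugation. It also expected a barrier low enough for the ring to open near room temperature or below. On the energy of reaction, the forecaster reasoned that closing the ring would gain two sigma bonds and would give up a sulfur-oxygen pi bond and the diene conjugation. It expected the furyl group to stabilise the open diene and the loss of sulfur dioxide to be mildly uphill.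

A sceptic first asks what any number here refers to. What follows is electronic energy at ωB97M-V/def2-TZVP on geometries from B3LYP-D3(BJ)/def2-SVP in the gas phase wherever nothing else is named, with each barrier counted from the reactant at its lowest located minimum.

How high is the saddle point, then? The calculation gives a 25.4 kcal/mol barrier in electronic energy above the reactant at its lowest located minimum at ωB97M-V/def2-TZVP//B3LYP-D3(BJ)/def2-SVP in the gas phase. The blind forecast of 17.0 kcal/mol for the barrier in electronic energy above the reactant at its lowest located minimum at ωB97M-V/def2-TZVP//B3LYP-D3(BJ)/def2-SVP in the gas phase lies 8.4 kcal/mol under the calculated value.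

Is that bare number the whole answer? With zero-point motion included, the calculation arrives at a 23.6 kcal/mol barrier in electronic energy with zero-point energy above the reactant at its lowest located minimum at ωB97M-V/def2-TZVP//B3LYP-D3(BJ)/def2-SVP in the gas phase.

The next question concerns heat. The enthalpy of activation is the difference in enthalpy between the saddle point and the reactant, the heat needed at constant pressure to reach that point. Its value here is a 23.9 kcal/mol barrier in enthalpy above the reactant at its lowest located minimum at ωB97M-V/def2-TZVP//B3LYP-D3(BJ)/def2-SVP in the gas phase.

What does free energy say? The harmonic treatment brings a 23.3 kcal/mol barrier in free energy (harmonic, 1 atm) above the reactant at its lowest located minimum at ωB97M-V/def2-TZVP//B3LYP-D3(BJ)/def2-SVP in the gas phase. Does the handling of low modes matter? Grimme's treatment brings a 23.3 kcal/mol barrier in free energy (low modes after Grimme, 1 atm) above the reactant at its lowest located minimum at ωB97M-V/def2-TZVP//B3LYP-D3(BJ)/def2-SVP in the gas phase. And the standard state? On the molar scale the harmonic treatment has a 23.3 kcal/mol barrier in free energy (harmonic, 1 M) above the reactant at its lowest located minimum at ωB97M-V/def2-TZVP//B3LYP-D3(BJ)/def2-SVP in the gas phase. The low-mode treatment on that scale has a 23.3 kcal/mol barrier in free energy (low modes after Grimme, 1 M) above the reactant at its lowest located minimum at ωB97M-V/def2-TZVP//B3LYP-D3(BJ)/def2-SVP in the gas phase.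

From where is the climb counted? A second zero gives a 22.4 kcal/mol barrier in electronic energy above the minimum at the reactant end of the path at ωB97M-V/def2-TZVP//B3LYP-D3(BJ)/def2-SVP in the gas phase.

Where does the step lead? The geometry method finds a reaction energy of 1.5 kcal/mol in electronic energy between the minima at the two ends of the path at B3LYP-D3(BJ)/def2-SVP in the gas phase. The path's ends show a reaction energy of 0.2 kcal/mol in electronic energy between the minima at the two ends of the path at ωB97M-V/def2-TZVP//B3LYP-D3(BJ)/def2-SVP in the gas phase. The separated products show a reaction energy of 5.4 kcal/mol in electronic energy between the separate, relaxed molecules of the two sides at ωB97M-V/def2-TZVP//B3LYP-D3(BJ)/def2-SVP in the gas phase. The blind forecast of 4.0 kcal/mol for the reaction energy in electronic energy between the separate, relaxed molecules of the two sides at ωB97M-V/def2-TZVP//B3LYP-D3(BJ)/def2-SVP in the gas phase lies 1.4 kcal/mol under the calculated value and counts as a hit.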